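In `O=C[C:9]([CH:7]=[CH2:1])=[CH2:8].C[C:6](c1ccccc1)=[S:4]>>C[C@:6]1(c2ccccc2)[CH2:1][CH:7]=[C:9](C=O)[CH2:8][S:4]1` I have to make two bonds, C1-C6 and C8-S4. I see nothing that breaks outright. C6-S4 drops to a single bond, C1-C7 drops to a single bond, C9-C8 drops to a single bond, and C7-C9 rises to a double bond. The new ring holds six atoms: S4, C8, C9, C7, C1 and C6.

That drawing is the formyl member. The cyano member swaps one group, the one on C9. The formyl diene is `C=CC(=C)C=O`, the cyano diene is `C=CC(=C)C#N`, and `CC(=S)c1ccccc1` stays the same in both.

Now I place the change. C9 takes part in neither new bond. It is bonded to C8, one end of C8-S4. It reaches C1, one end of C1-C6, only through C7.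

That leaves me three questions. What does the swap do to the barrier? Which new bond responds to it? Where does each step end?

I take the barrier now. The setting, unless another is named: electronic energy, ωB97M-V/def2-TZVP//B3LYP-D3(BJ)/def2-SVP, the gas phase, with a barrier measured from the separated molecules. In the calculation, going from the cyano member to the formyl member lowers the barrier in electronic energy above the separated molecules at ωB97M-V/def2-TZVP//B3LYP-D3(BJ)/def2-SVP in the gas phase by 2.1 kcal/mol, from 12.4 kcal/mol to 10.3 kcal/mol.

Next I look at each transition state. The formyl member has its reacting atoms in a ring of six atoms, endo. The cyano member has a ring of six atoms, endo.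

I go to the new bond beside C9, C8-S4. By bond order is meant the Wiberg bond order in the IAO basis, by charge the IAO charge, at B3LYP-D3(BJ)/def2-SVP. How far has C8-S4 come in each member? The share of its change in bond order that C8-S4 has made at the transition state of the formyl member, 63%, is larger than that at the transition state of the cyano member, 55%.

I commit to that and look inside each member. Which new bond has come further with the formyl group? C8-S4 is further along than C1-C6 at the transition state of the formyl member. And with the cyano group? At the transition state of the cyano member, C1-C6 is less advanced than C8-S4.

Now for C1-C6 and the carbons at the reacting ends. The two members are about the same in the share of its change in bond order that C1-C6 has made, the charge on C1, the charge on C8 and the charge on C6, all at the transition state.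

S4 is still open. What charge does it carry? The charge on S4 at the transition state of the cyano member, 0.01 e, is more negative than that at the transition state of the formyl member, 0.04 e.

Where does each step end? The reaction energy in electronic energy between the separate, relaxed molecules of the two sides at ωB97M-V/def2-TZVP//B3LYP-D3(BJ)/def2-SVP in the gas phase for the cyano member, -40.1 kcal/mol, is higher than that for the formyl member, -43.2 kcal/mol.

I close with one more look at the barriers. The barrier in electronic energy above the separated molecules at B3LYP-D3(BJ)/def2-SVP in the gas phase for the cyano member, 5.0 kcal/mol, is higher than that for the formyl member, 2.6 kcal/mol.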